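`CC(C)[C:4]#[C:5][CH2:9][O:2][S@:6](=O)c1ccccc1`

An isopropyl group sits on C4 and a phenyl group on S6 in the reaction before you: `CC(C)[C:4]#[C:5][CH2:9][O:2][S@:6](=O)c1ccccc1>>CC(C)[C:4](=[C:5]=[CH2:9])[S@@:6](=O)(c1ccccc1)=[O:2]`. As drawn, from left to right, this step is a [2,3] rearrangement of a propargyl sulfinate to an allenyl sulfone. What is the reactant? You have a chain of three carbons, C4, C5 and C9, with a triple bond between C4 and C5, and C9 is a methylene carbon with two hydrogens that carries O2. What does the sulfur hold on the left? S6 holds O2 by a single bond, a second oxygen by a double bond, and the phenyl group. And the product? On the right the same three carbons make up an allene with its methylene end at C9, and the sulfur of the sulfone carries two oxygens and the phenyl group. Which bonds must change to get from one drawing to the other? C4-S6 forms, joining the sulfur to the carbon that bears the isopropyl group, and C9-O2 breaks. C5-C9 rises to a double bond, and O2-S6 rises to a double bond as well. C4-C5 is a triple bond on the left and a double bond on the right. Where do the reacting atoms stand at the saddle point? There, in the calculation, they form a ring of five atoms. The structures are the gas-phase ones throughout, and a solvent model is laid on them in single-point calculations; the zero of every barrier is the reactant at its lowest located minimum; one level serves throughout, B3LYP-D3(BJ)/def2-SVP, and the energies are electronic. This step's barrier is 30.4 kcal/mol in the gas phase and 30.2 kcal/mol in a conductor-like polarizable continuum model of toluene; the shift with the change of medium is -0.2 kcal/mol. Looking at all 79 counted steps of this class, the median shift of the barrier is -1.0 kcal/mol; eight of ten lie between -1.6 kcal/mol and -0.7 kcal/mol; this step, itself counted, lies above that span. If a further step of this class is in question, the class's rule gives that step's barrier in the conductor-like model of toluene as the one in the gas phase less 1.0 kcal/mol, the margin being 0.6 kcal/mol, the farthest that the span runs from its median; such a margin leaves the continuum model's own error aside; with 0.6 kcal/mol of margin on 1.0 kcal/mol, eight cases of ten share the sign of the shift, while its size runs from -1.6 kcal/mol to -0.7 kcal/mol. Carried out on this step, the rule gives 30.4 kcal/mol less 1.0 kcal/mol, that is 29.4 kcal/mol, beside 30.2 kcal/mol computed in the conductor-like model of toluene; the two lie 0.8 kcal/mol apart, outside the margin; without the 1.0 kcal/mol of the rule the gap is 0.2 kcal/mol, the smaller of the two: here the 1.0 kcal/mol takes the estimate further off.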